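The bonds to make in `N#CC[N:8]=[N+:4]=[N-:2].C[C:1]#[C:7]C1OCCO1>>C[c:1]1[n:8](CC#N)[n:4][n:2][c:7]1C1OCCO1` are N8-C1 and N2-C7, and the drawing breaks none. The step drawn here, read from left to right, is a 1,3-dipolar cycloaddition of an azide to an alkyne. On the azide side, `N#CC[N:8]=[N+:4]=[N-:2]`, N8 carries the cyanomethyl group, N4 is the middle nitrogen with the formal plus charge, and N2 is the terminal nitrogen with the formal minus charge. On the alkyne side, `C[C:1]#[C:7]C1OCCO1`, C1 carries the methyl group and C7 carries the ring with two oxygens. Note to self: the substituted nitrogen N8 bonds to the methyl-bearing carbon C1, and the terminal nitrogen N2 bonds to C7, the carbon with the oxygen ring.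

The drawn product, `C[c:1]1[c:7](C2OCCO2)[n:2][n:4][n:8]1CC#N`, has a new five-membered ring of three nitrogens and two carbons. The azide brings three nitrogens in a row, N8, N4 and N2, and the alkyne brings C1 and C7; those atoms build the new ring. Going round it from C1: N8, N4, N2, C7, and back to C1. The cyanomethyl group stays on N8, the methyl group on C1 and the oxygen ring on C7. Nothing forms at the cyano group or at the oxygen ring in the drawing. C1-C7 is drawn as a triple bond on the left and as a ring bond on the right. N8-N4 and N4-N2 are each drawn as a double bond on the left and as a ring bond on the right.

Conventions for what comes next: the setting, unless another is named: electronic energy, B3LYP-D3(BJ)/def2-SVP, the gas phase, with a barrier measured from the complex of the two partners. Throughout these notes, bond orders are Wiberg bond orders in the IAO basis.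

Now to the atom pairs N8-C1 and N2-C7. 3% of the way along the stretch of the path in which the bonds change, the electronic energy at B3LYP-D3(BJ)/def2-SVP in the gas phase lies 16.2 kcal/mol above the complex of the two partners; N8-C1 measures 2.52 Å (bond order 0.07), N2-C7 measures 2.45 Å (0.08).

Where does the transition state lie? 27% of the stretch of the path in which the bonds change lies before the transition state. What do N8-C1 and N2-C7 measure at that place on the path? 27% of the way along the stretch of the path in which the bonds change, the electronic energy at B3LYP-D3(BJ)/def2-SVP in the gas phase lies 21.1 kcal/mol above the complex of the two partners; N8-C1 measures 2.29 Å (bond order 0.23), N2-C7 measures 2.13 Å (0.30). How far have the two forming bonds got there? At the transition state the two forming bonds stand, on average, at 20% of their change in bond order; under 40% counts as early and over 60% as late, so it is early; the per cent of the stretch measures something else, the place on the way.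

How high is the barrier? The calculation gives a 21.1 kcal/mol barrier in electronic energy above the complex of the two partners at B3LYP-D3(BJ)/def2-SVP in the gas phase. Beside it stands a 24.6 kcal/mol barrier in electronic energy above the complex of the two partners at ωB97M-V/def2-TZVP//B3LYP-D3(BJ)/def2-SVP in the gas phase.

The path has a single stage. Now N8-C1 and N2-C7 once again, at the close of the stretch. 100% of the way along the stretch of the path in which the bonds change, the electronic energy at B3LYP-D3(BJ)/def2-SVP in the gas phase lies 48.5 kcal/mol below the complex of the two partners; N8-C1 measures 1.43 Å (bond order 1.18), N2-C7 measures 1.39 Å (1.27). The path goes on beyond the point at 100% of that stretch: the energy there is still 20.5 kcal/mol above the minimum at the product end of the path. The whole path has a reaction energy that comes to -69.0 kcal/mol in electronic energy between the minima at the two ends of the path at B3LYP-D3(BJ)/def2-SVP in the gas phase.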